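In `C/[CH:7]=[CH:9]/[CH2:8][N+:2](C)(C)[O-:6]>>C[C@@H:7]([CH:9]=[CH2:8])[O:6][N:2](C)C`, C7-O6 has to be made and C8-N2 has to be broken.

As drawn, from left to right, this step is a [2,3]-Meisenheimer rearrangement of an allylic amine oxide.

What is the molecule on the left? It is an amine oxide with two formal charges. N2 is positive and carries two methyl groups, O6 and C8. O6 is negative and has N2 as its only partner. C8 is a methylene group bonded to C9, and C9 is joined by a trans double bond to C7, which carries a methyl group and one hydrogen.

What stands on the right? It is a neutral molecule with no formal charges, in which O6 links N2, with its two methyl groups, to C7.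

What becomes of the double bond? C7-C9 drops to a single bond, and C9-C8 rises to a double bond. C8 is a methylene end on this side. C7, bearing a methyl group, one hydrogen, O6 and C9, is a stereocentre, drawn with one configuration.

One set of geometries, optimised at B3LYP-D3(BJ)/def2-SVP, serves both levels; each reaction energy is taken between the reactant and the product, each at its lowest located minimum; all energies are electronic energies in the gas phase. This step's reaction energy reads -15.5 kcal/mol at B3LYP-D3(BJ)/def2-SVP and -11.3 kcal/mol at B3LYP-D3(BJ)/def2-TZVP: a shift of +4.2 kcal/mol. Among the 33 steps counted for this class, the median shift is +3.7 kcal/mol and eight of ten fall between +2.6 kcal/mol and +4.3 kcal/mol; this step, one of those counted, lies inside that span. For a further step of this class, its reaction energy at B3LYP-D3(BJ)/def2-SVP plus 3.7 kcal/mol stands for the one at B3LYP-D3(BJ)/def2-TZVP, allowing 1.1 kcal/mol, as far as that span reaches from the median; the margin is on the shift between the two levels alone, not on how accurate either level is. Worked on this step, -15.5 kcal/mol plus 3.7 kcal/mol makes -11.8 kcal/mol; the calculation at B3LYP-D3(BJ)/def2-TZVP has -11.3 kcal/mol, 0.5 kcal/mol away, inside the margin.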